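In `C[N+:4]([CH-:9][C:3](C(F)(F)F)=[CH2:8])=[CH2:1]>>C[N:4]1[CH:9]=[C:3](C(F)(F)F)[CH2:8][CH2:1]1` one bond has to be made, C1-C8, and it joins the two methylene ends of an open chain. No bond is drawn as broken outright: N4-C1 drops to a single bond, C3-C8 drops to a single bond, and C9-C3 rises to a double bond. The reactant is a neutral molecule that carries two formal charges, a positive one on N4 and a negative one on C9, and these two atoms are bonded to each other. N4 also bears a methyl group and the methylene carbon C1. C9 bears one hydrogen and links N4 to C3. C3 bears the trifluoromethyl group and the methylene carbon C8. The trifluoromethyl group sits on the neighbour of C8, the methyl group on the neighbour of C1. The product has no formal charges and holds a five-membered ring with one nitrogen atom in it. There C1 and C8 are saturated ring carbons with two hydrogens each, N4 is an amine nitrogen, and C9 and C3 are the two alkene carbons of the ring.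

49 reactions that we have computed ourselves make up a card (the numbers of one class's reactions, counted together) of this reaction's class: each is, as drawn, a 1,5-electrocyclisation of a C-vinyl azomethine ylide; they all start from an N-methyl azomethine ylide with a CH2 end and a 1-substituted vinyl group on its other carbon, or an azomethine ylide with a CH2 end and a prop-1-en-2-yl group on its other carbon and a carbon group on nitrogen. Energies are electronic energies at ωB97M-V/def2-TZVP//B3LYP-D3(BJ)/def2-SVP in the gas phase; a barrier counts from the minimum at the reactant end of the path. On the card the middle eight tenths of the barriers run from 7.5 kcal/mol to 10.5 kcal/mol, around a median of 8.8 kcal/mol. On its own members, one left out at a time, the card's estimate errs by 1.0 kcal/mol on the mean and stays within two kcal/mol for 88% of them. This reaction's own estimate, made without it, is 8.8 kcal/mol. 9.2 kcal/mol is the barrier from this reaction's own calculation. Of the card's barriers eight in ten fill a range, and this one lies inside it. At 0.4 kcal/mol too low, the estimate's miss is smaller than the card's mean error of 1.0 kcal/mol. At the saddle point, for C1-C8 the card's middle eight tenths run from 2.43 Å to 2.54 Å, the card's estimate is 2.50 Å, the calculated length 2.49 Å.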